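Let us start with what stands on the board. The amino member is `C=C(C=O)C(N)=C(C)C`, the methyl member is `C=C(C=O)C(C)=C(C)C`, and the step we follow, drawn for the amino member, is `C=[C:9]([CH:1]=O)[C:7](N)=[C:8](C)C>>C=[C:9]=[C:7](N)[C:8](C)(C)[CH:1]=O`. Both reactants carry a formyl group on C9, with C1 as its carbon, and a methylene end on C9 as well. C8 bears two methyl groups. C7 joins C8 to C9 and bears the one group that differs. In both members C8-C1 forms and C9-C1 breaks, so the formyl group moves from one end of the three-carbon frame to the other. As drawn, C7-C8 drops to a single bond and C7-C9 rises to a double bond. The reacting atoms form a ring of four atoms at the transition state. The change sits on C7, an atom that forms and breaks no bond of its own in this step, and it stands right beside both C8 and C9.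

What would an amino group do there? The forecaster pictured C8 attacking the formyl carbon as a nucleophile. It expected positive character to collect on C7 at the transition state. The forecaster argued that the lone pair of an amino group would make C8 the stronger nucleophile and would stabilize that positive charge. It expected this help to be weaker in the reactant and in the product. The forecaster thought a methyl group would offer only weak help. The forecaster expected the amino member to have the lower barrier, and it guessed a width for that gap.

Unless something else is named, an energy here is an electronic energy at ωB97M-V/def2-TZVP on geometries from B3LYP-D3(BJ)/def2-SVP in the gas phase, and a barrier is counted from the minimum at the reactant end of the path. The blind forecast that the amino member would have the lower barrier holds: the barrier in electronic energy above the minimum at the reactant end of the path at ωB97M-V/def2-TZVP//B3LYP-D3(BJ)/def2-SVP in the gas phase for the methyl member, 63.1 kcal/mol, is higher than that for the amino member, 53.4 kcal/mol. On the width of the gap, the blind forecast of 7.0 kcal/mol for the gap by which the amino member would lie below the other, both barriers taken in electronic energy above the minimum at the reactant end of the path at ωB97M-V/def2-TZVP//B3LYP-D3(BJ)/def2-SVP in the gas phase, came out 2.7 kcal/mol too small. On the board, going from the methyl member to the amino member, the barrier in electronic energy above the minimum at the reactant end of the path at ωB97M-V/def2-TZVP//B3LYP-D3(BJ)/def2-SVP in the gas phase of the amino member lies 9.7 kcal/mol below that of the methyl member.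

Now we turn to the two transition states and take the bonds one at a time. By bond order is meant the Wiberg bond order in the IAO basis, at B3LYP-D3(BJ)/def2-SVP. The new bond ends on C8, right beside the group we changed. Our opening question is how far C8-C1 has come. The share of its change in bond order that C8-C1 has made at the transition state of the amino member, 65%, is larger than that at the transition state of the methyl member, 52%. Then we look at the bond that breaks, C9-C1, at the other end of the frame. The share of its change in bond order that C9-C1 has made at the transition state of the methyl member, 52%, is larger than that at the transition state of the amino member, 44%. Inside each member, we can set the two bonds against each other: at the transition state of the amino member, C8-C1 is further along than C9-C1, and at the transition state of the methyl member, C9-C1 and C8-C1 are about equally far along. Taking the two bonds as a pair, the mean share of their change in bond order that the two forming and breaking bonds have made at the transition state of the methyl member, 52%, and that at the transition state of the amino member, 55%, are about the same. How evenly do they change? The synchronicity at the transition state of the methyl member, 1.00, is larger than that at the transition state of the amino member, 0.80. And where does each saddle point stand on its path? The transition state is central in both members. We still need the far end of the step. The reaction energy in electronic energy between the minima at the two ends of the path at ωB97M-V/def2-TZVP//B3LYP-D3(BJ)/def2-SVP in the gas phase for the amino member, 13.7 kcal/mol, is higher than that for the methyl member, 11.5 kcal/mol. Does the share that C8-C1 has made at the transition state go along with the barrier?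

In this pair the lower barrier in electronic energy above the minimum at the reactant end of the path at ωB97M-V/def2-TZVP//B3LYP-D3(BJ)/def2-SVP in the gas phase goes with the larger share of its change in bond order that C8-C1 has made at the transition state.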